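`CC(C)CC[C@:1]1([Cl:7])[N:6]=[N:2]1>>CC(C)CC[C:1][Cl:7].[N:6]#[N:2]`

`FC(F)(F)OC[C@@:1]1([Cl:7])[N:6]=[N:2]1>>FC(F)(F)OC[C:1][Cl:7].[N:6]#[N:2]`

Read from left to right, both reactions drawn here are of one class: each is a loss of dinitrogen from a diazirine to a carbene.

The isobutyl member and the trifluoromethoxy member share one reacting core. Each reactant holds a three-membered ring of one carbon atom and two nitrogen atoms, with a double bond between the two nitrogen atoms. The ring carbon C1 is bonded to N2 and N6, and it also carries the chlorine atom Cl7 and a methylene group. In both reactions C1-N2 and C1-N6 break, and no bond forms. N6-N2 rises to a triple bond. C1-Cl7 is drawn as a single bond on both sides. The one group that is changed stands on the methylene carbon: an isobutyl group in the isobutyl member, and a trifluoromethoxy group, joined through its oxygen atom, in the trifluoromethoxy member. The methylene carbon is the neighbour of C1, so the changed group is attached one atom away from the reacting atoms and holds none of the bonds that break. Each reaction gives two products. One is dinitrogen, made of N2 and N6. The other is the carbene, in which C1 has two neighbours, Cl7 and the methylene carbon.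

Every barrier below is computed at B3LYP-D3(BJ)/def2-SVP in the gas phase; one set of geometries, from B3LYP-D3(BJ)/def2-SVP, serves both kinds of energy, and the harmonic frequencies come from there too; a gap is called only where it is larger than 1.0 kcal/mol; a barrier means, for both members, the height above the reactant at its lowest located minimum; a free energy here means 298.15 K and an ideal gas at 1 atm for every molecule. In electronic energy the calculation gives 35.8 kcal/mol for the isobutyl member and 31.8 kcal/mol for the trifluoromethoxy member, a gap of 4.0 kcal/mol with the trifluoromethoxy member as the lower. The isobutyl member's barrier stands at 33.2 kcal/mol and the trifluoromethoxy member's at 30.1 kcal/mol in free energy; the trifluoromethoxy member's is the lower by 3.1 kcal/mol. From electronic energy to free energy the isobutyl member's barrier moves by -2.6 kcal/mol and the trifluoromethoxy member's by -1.7 kcal/mol; the gap, the trifluoromethoxy member's barrier less the isobutyl member's, goes from -4.0 kcal/mol to -3.1 kcal/mol: a move of 0.9 kcal/mol. Across 102 counted pairs of 78 reactions in this class, barriers move by 2.3 kcal/mol in the median, gaps by 0.5 kcal/mol, each taken without its sign; in eight of ten pairs the gap moves by 1.2 kcal/mol at most; where the gap is called in electronic energy, in 60 pairs, the order holds in free energy in 50, turns in none and is too close to call in 10; this pair is one of those counted. When a further pair of the class is taken up, the gap in electronic energy stands for the gap in free energy, give or take 1.2 kcal/mol in eight cases of ten; a barrier by itself moves by 2.3 kcal/mol in the median, at least twice as far as a gap (0.5 kcal/mol); how true the harmonic treatment is lies outside these numbers. This pair's gap moves by 0.9 kcal/mol, within the 1.2 kcal/mol that eight of ten keep; the pair's order holds: the trifluoromethoxy member has the lower barrier in electronic energy and in free energy.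

How often such an estimate holds was counted on some computed cases of the class; for further cases it may hold less often.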